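`CC(=O)[C:5](C)=[N+:9]=[N-:2].c1cc([C:6]#[CH:3])ccn1>>CC(=O)[C@:5]1(C)[N:9]=[N:2][C:6](c2ccncc2)=[CH:3]1`

`CC(=O)[C:5](C)=[N+:9]=[N-:2].COC(=O)C[C:6]#[CH:3]>>COC(=O)C[C:6]1=[CH:3][C@:5](C)(C(C)=O)[N:9]=[N:2]1`

As drawn, from left to right, either reaction is a 1,3-dipolar cycloaddition of a diazo compound to an alkyne.

The two reactions differ in one group, the substituent on C6 of the alkyne. The 4-pyridyl member carries a pyridine ring there, bound to C6 through the ring carbon opposite the ring nitrogen; the (methoxycarbonyl)methyl member carries a methylene group that bears a methyl ester. The diazo compound is the same ketone in both: C5, the diazo carbon, bears a methyl group and an acetyl group and is joined to the central nitrogen N9, which is joined to the terminal nitrogen N2. Each alkyne is terminal, with a hydrogen on C3. In both members two bonds form, C5-C3 and N2-C6, and the drawing shows no bond that breaks. C5-N9 drops to a single bond, and C3-C6, a triple bond in the alkyne, is a double bond in the product. The varied group stands directly on C6, one of the two alkyne carbons that gains a new bond. Each product holds a ring of five atoms, C5, N9, N2, C6 and C3, with one double bond between the two nitrogens and another between C6 and C3. In that ring C5 carries four single bonds and keeps its methyl and acetyl groups, and the formal charges of the diazo group are gone.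

The kind of energy and the medium stay the same throughout: electronic energy, in the gas phase; two barriers that lie 1.0 kcal/mol or less apart count as too close to call; the geometries come from B3LYP-D3(BJ)/def2-SVP for both levels; the two barriers have the same kind of zero: the separated molecules.

At B3LYP-D3(BJ)/def2-SVP the calculation gives 12.2 kcal/mol for the 4-pyridyl member and 9.8 kcal/mol for the (methoxycarbonyl)methyl member, a gap of 2.4 kcal/mol with the (methoxycarbonyl)methyl member as the lower.

At B3LYP-D3(BJ)/def2-TZVP, the 4-pyridyl member has a barrier of 14.9 kcal/mol and the (methoxycarbonyl)methyl member one of 13.8 kcal/mol, a gap of 1.1 kcal/mol with the (methoxycarbonyl)methyl member as the lower.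

The barriers move by +2.7 kcal/mol for the 4-pyridyl member and by +4.0 kcal/mol for the (methoxycarbonyl)methyl member between B3LYP-D3(BJ)/def2-SVP and B3LYP-D3(BJ)/def2-TZVP; the gap, the (methoxycarbonyl)methyl member's barrier less the 4-pyridyl member's, goes from -2.4 kcal/mol to -1.1 kcal/mol: a move of 1.3 kcal/mol.

Among 407 counted pairs that 380 reactions of the class form, a gap moves by 0.4 kcal/mol in the median where a barrier moves by 2.5 kcal/mol (sizes alone), and by 1.0 kcal/mol or less in eight pairs of ten; where the gap is called at B3LYP-D3(BJ)/def2-SVP, in 282 pairs, the order holds at B3LYP-D3(BJ)/def2-TZVP in 247, turns in 1 and is too close to call in 34; this pair is one of those counted.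

Turning to a further pair of the class, take the gap at B3LYP-D3(BJ)/def2-SVP as the estimate of the gap at B3LYP-D3(BJ)/def2-TZVP, usually to within 1.0 kcal/mol; a single barrier is another matter: its median move, 2.5 kcal/mol, is at least twice the gap's, 0.4 kcal/mol; these numbers leave aside how near either level comes to the truth.

Here the gap moves by 1.3 kcal/mol, which is beyond the allowance of 1.0 kcal/mol; the order of the two holds, with the (methoxycarbonyl)methyl member the lower at B3LYP-D3(BJ)/def2-SVP as at B3LYP-D3(BJ)/def2-TZVP.

How often such an estimate holds was counted on some computed cases of the class; for further cases it may hold less often.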